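This case begins with a forecaster who had the structures, the bonds that change, the level and the medium in view, and who had no number from the calculation. The step it faced is `COC(=O)C[N-:2]/[N+:7](C)=[N:3]/C.C[CH:4]=[CH2:8]>>COC(=O)C[N:2]1[N:7](C)[N:3](C)[CH2:8][C@@H:4]1C`. As drawn, from left to right, this step is a 1,3-dipolar cycloaddition of an azimine to an alkene. Partner A is `C/[N:3]=[N+:7](\C)[N-:2]CC(=O)OC`, which bears N2, N3 and N7, and partner B is `[CH2:8]=[CH:4]C`, which bears C4 and C8.

In partner A the three nitrogens form a chain. N2 stands at one end, bears the formal negative charge and carries a methylene group joined to the methyl ester. N7 is the middle atom, with a methyl group and the formal positive charge. N3 stands at the other end, carries a methyl group and is drawn double to N7. In partner B, C4 bears the methyl group and C8 is the terminal methylene end. Two new bonds form, N3-C8 and N2-C4, and they close a five-membered ring of N2, N7, N3, C8 and C4. N3-N7 and C8-C4 each drop to a single bond. The transition state on this path is endo, with five reacting atoms in its ring.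

From these structures the forecaster reasoned that partner A was the electron-rich side, and that its filled orbital would push into the empty orbital of partner B. It expected a barrier somewhat above that of a strongly activated alkene. The forecaster argued that N2 would meet the internal, methyl-bearing carbon C4, and that the need to rehybridize this carbon would lengthen N2-C4. It expected N3 to reach the terminal carbon C8 and to close further. The forecaster concluded that the transition state would be early, because ring closure should release considerable energy and both forming bonds should stay long.

As a convention for what now comes, unless something else is named, an energy here is an electronic energy at ωB97M-V/def2-TZVP on geometries from B3LYP-D3(BJ)/def2-SVP in the gas phase, and a barrier is counted from the separated molecules. The climb to the transition state comes out as a barrier in electronic energy above the separated molecules at ωB97M-V/def2-TZVP//B3LYP-D3(BJ)/def2-SVP in the gas phase that comes to 27.8 kcal/mol. The blind forecast of 14.0 kcal/mol for the barrier in electronic energy above the separated molecules at ωB97M-V/def2-TZVP//B3LYP-D3(BJ)/def2-SVP in the gas phase came out 13.8 kcal/mol too low. For the whole step the calculation has a reaction energy of -34.0 kcal/mol in electronic energy between the separate, relaxed molecules of the two sides at ωB97M-V/def2-TZVP//B3LYP-D3(BJ)/def2-SVP in the gas phase.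

The frontier orbitals of the two partners come next. Partner A has the HOMO of partner A at -5.5 eV at B3LYP-D3(BJ)/def2-SVP and the LUMO of partner A at -0.9 eV at B3LYP-D3(BJ)/def2-SVP. Partner B has the HOMO of partner B at -7.0 eV at B3LYP-D3(BJ)/def2-SVP and the LUMO of partner B at 0.4 eV at B3LYP-D3(BJ)/def2-SVP. Between the partners stand a gap of 5.9 eV from the HOMO of partner A to the LUMO of partner B at B3LYP-D3(BJ)/def2-SVP and a gap of 6.1 eV from the HOMO of partner B to the LUMO of partner A at B3LYP-D3(BJ)/def2-SVP.

The next question is how close the reacting atoms stand at the saddle point. The optimised structure has N3-C8 at 2.06 Å at the transition state. The forecast of 2.18 Å for N3-C8 came out 0.12 Å too long, which counts as a hit. The other new bond has N2-C4 at 2.16 Å. The forecast of 2.32 Å for N2-C4 came out 0.16 Å too long. The closed ring then carries N3-C8 at 1.46 Å at the product end of the path and N2-C4 at 1.48 Å.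

How far have the bonds travelled by the saddle point? By bond order is meant the Wiberg bond order in the IAO basis, by charge the IAO charge, at B3LYP-D3(BJ)/def2-SVP. The two new bonds carry a bond order of 0.43 for N3-C8 at the transition state and a bond order of 0.37 for N2-C4. The bonds inside the partners show a bond order of 1.28 for N3-N7, a bond order of 1.47 for C8-C4 and a bond order of 1.25 for N7-N2.

The four atoms that make the new bonds can each be read beside their own starting values. At one terminus of the chain the calculation sets a charge of -0.28 e on N3 at the reactant end of the path beside a charge of -0.20 e on N3 at the transition state. At the other terminus it sets a charge of -0.31 e on N2 at the reactant end of the path beside a charge of -0.24 e on N2 at the transition state. The terminal alkene carbon has a charge of -0.33 e on C8 at the reactant end of the path and a charge of -0.27 e on C8 at the transition state. The methyl-bearing carbon has a charge of -0.10 e on C4 at the reactant end of the path and a charge of -0.12 e on C4 at the transition state. The partners as wholes carry a net charge of 0.00 e on partner A at the transition state and a net charge of 0.00 e on partner B at the transition state.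

Along the path the bonds change in one stage. The calculation also gives a synchronicity of 0.94 at the transition state. At the transition state, N3-C8 and N2-C4 are about equally far along. N3-C8 has made 43% of its change in bond order at the transition state, and N2-C4 has made 38% of its change in bond order. On average the two forming bonds stand at 41% of their change in bond order. On the look of the transition state, the blind forecast that the transition state would be early does not hold: this is a central transition state.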